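Notes to self on the hydrogen shift in the cyano-substituted cyclohexadiene, forecast against calculation.

On seeing the structures, the forecaster thought of a suprafacial hydrogen shift across the diene part of the ring. The reactant is `N#C[C@@H]1C=CC=CC1` and the product is `N#CC1=CC=CCC1`; with labels the step reads `N#C[C@H:2]1C[CH:8]=[CH:4][CH:1]=[CH:3]1>>N#C[C:2]1=[CH:3][CH:1]=[CH:4][CH2:8]C1`. What the drawings say is plain enough. H2 sits on C2, the saturated carbon that carries the cyano group. The H2-C2 bond breaks and the H2-C8 bond forms. C8 is the other end of the diene chain that runs over C4, C1 and C3 to C2. C2-C3 rises to a double bond and C3-C1 drops to a single bond. C1-C4 rises to a double bond and C4-C8 drops to a single bond. In the product the cyano group stands on a carbon of the diene, and C8 is a saturated carbon next to the methylene group.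

Now the reasoning toward the guesses. The forecaster reasoned that the cyano group would stabilise whatever partial charge or radical character develops at the carbon that the hydrogen leaves. It also expected the product to be the more stable side, since the cyano group would end up conjugated with the diene. The forecaster thought that shifts of this kind in a six-membered ring should be costly, because the two ends would be far apart and the ring would have to pucker. Both effects of the cyano group should then pull the barrier below that of the ring without a substituent. For the geometry, the forecaster pictured the hydrogen almost midway between the two carbons, and it expected both partial bonds to be stretched beyond a normal bond of carbon to hydrogen. The forecaster argued that a release of energy and the stabilised origin should leave the breaking bond somewhat shorter than the forming one. It judged that this asymmetry would change nothing about the position, and it expected a central transition state.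

On to the calculation, geometry to begin with. At the start, the optimised structure has H2-C2 measuring 1.11 Å at the reactant end of the path. At the saddle point the same bond appears as H2-C2 measuring 1.51 Å at the transition state. The forecast of 1.40 Å for H2-C2 is 0.11 Å shorter than the calculated value and counts as a hit. The partner contact comes out as H2-C8 measuring 1.53 Å. For this forming bond, the forecast of 1.48 Å for H2-C8 is 0.05 Å shorter than the calculated value and counts as a hit. The saddle point carries a single imaginary frequency of 1515i cm-1, and in that mode H2-C2 makes up 53% of the stretching of the two forming and breaking bonds in the imaginary mode.

How far has the bonding come at that point? A convention is needed here: the charges are IAO charges and the bond orders are of Wiberg's kind, in the IAO basis. The hydrogen is bound on both sides, shown by H2-C2 with a bond order of 0.43 at the transition state and H2-C8 with a bond order of 0.41. Around the carbon chain the calculation finds C2-C3 with a bond order of 1.30, C3-C1 with a bond order of 1.50 and C1-C4 with a bond order of 1.40. In terms of progress, the two forming and breaking bonds have made 48% of their change in bond order on average. As for the course of the path, along the path H2-C2 and H2-C8 change together. Regarding where the saddle point lies, the blind forecast that the transition state would be central holds: this is a central transition state.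

Energies come at the end, and they need their convention too: what follows is enthalpy at B3LYP-D3(BJ)/def2-SVP in the gas phase wherever nothing else is named, with each barrier counted from the minimum at the reactant end of the path. The two ends of the path are separated by a -6.0 kcal/mol reaction energy in enthalpy between the minima at the two ends of the path at B3LYP-D3(BJ)/def2-SVP in the gas phase. A check with the other functional and the bigger basis yields a barrier of 34.2 kcal/mol in enthalpy above the minimum at the reactant end of the path at PBE0-D3(BJ)/def2-TZVP//B3LYP-D3(BJ)/def2-SVP in the gas phase. A surrounding medium is quickly dealt with: going from the gas phase to a conductor-like polarizable continuum model of acetonitrile at B3LYP-D3(BJ)/def2-SVP, in electronic energy, moves the barrier, counted from the reactant at its lowest located minimum, by 0.2 kcal/mol, which counts as about the same. The climb to the saddle point is a barrier of 35.3 kcal/mol in enthalpy above the minimum at the reactant end of the path at B3LYP-D3(BJ)/def2-SVP in the gas phase. On that height, the blind forecast of 33.0 kcal/mol for the barrier in enthalpy above the minimum at the reactant end of the path at B3LYP-D3(BJ)/def2-SVP in the gas phase lies 2.3 kcal/mol under the calculated value.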